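Student: How high is the barrier when the carbamoyl group of `N[C:8](=[O:9])C[C:7](O)(O)[C:6](N)=O` moves over to the other amide's oxygen, and what does the transition state look like?

Tutor: Let us start where somebody without a computer starts. The forecaster reasoned that the step amounts to a carbamoyl group migrating from C7 to O9 while the chain closes to a three-membered ring. To the forecaster nothing among the substituents should make this easy. It reasoned that an amide's carbonyl oxygen would be a weak nucleophile toward a neighbouring amide carbon. The forecaster pictured the migrating group passing through a bridged arrangement, with C6 expected to be partly bonded to both C7 and O9. The two hydroxyl groups on C7 and the amino group on C8 were mistakenly thought to give scant help to any developing charge; in fact such π donors strongly stabilise a positive charge on the carbon that bears them. The forecaster concluded that cleaving a carbon-carbon single bond with no strong driving force should demand a very high barrier, expected to lie above what pericyclic reactions usually need. On geometry, the forecaster thought that oxygen attack on the carbonyl carbon would lead the process, so the new bond to oxygen should already be fairly advanced. The bond being cut was expected to be clearly stretched. The forecaster judged that bond making and bond breaking would both stand about midway, so the transition state should be central.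

Now read the structures yourself, written with labels: `N[C:8](C[C:7](O)(O)[C:6](N)=O)=[O:9]>>N[C:8]1([O:9][C:6](N)=O)C[C:7]1(O)O`. In the reactant C7 carries two hydroxyl groups and the carbamoyl carbon C6, and a methylene group joins C7 to the second amide carbon C8, whose carbonyl oxygen is O9. In the product `N[C:6](=O)[O:9][C:8]1(N)C[C:7]1(O)O` C7, C8 and the methylene carbon make up a ring of three atoms. C7-C8 forms, C6-O9 forms, and C7-C6 breaks. C8-O9 drops to a single bond. At the saddle point the reacting atoms C6, C7, C8 and O9 form a ring of four atoms.

Take the geometry next, bond by bond. For the bond to oxygen, the optimised saddle point has C6-O9 measuring 1.45 Å at the transition state, on the way to C6-O9 measuring 1.35 Å at the product end of the path. On this distance, the blind forecast of 1.90 Å for C6-O9 at the transition state was 0.45 Å too long. The bond that is given up starts with C7-C6 measuring 1.56 Å at the reactant end of the path, and the saddle point shows C7-C6 measuring 2.22 Å at the transition state. The forecast of 2.10 Å for C7-C6 was 0.12 Å too short, which counts as a hit. The ring-closing contact is found with C7-C8 measuring 1.98 Å, and its end value is C7-C8 measuring 1.52 Å at the product end of the path.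

Lengths tell how the atoms stand; bond orders tell how far the bonding has moved. A word on terms: by bond order is meant the Wiberg bond order in the IAO basis, by charge the IAO charge, at B3LYP-D3(BJ)/def2-SVP. For the bond to oxygen, C6-O9 stands at 77% of its change in bond order at the transition state. For the bond to the migrating carbon, C7-C6 stands at 69% of its change in bond order. For the ring closure, C7-C8 stands at 36% of its change in bond order. Between the two new bonds, along the path C6-O9 changes before C7-C8, and along the path the bonds change in one stage. Over all of them, the three forming and breaking bonds have made 61% of their change in bond order on average at the transition state. As to where the saddle point lies on the path, the blind forecast that the transition state would be central does not hold: this is a late transition state.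

That leaves your question about the height. The convention comes beforehand: energies are given in electronic energy at ωB97M-V/def2-TZVP//B3LYP-D3(BJ)/def2-SVP in the gas phase, unless something else is named, and a barrier is counted from the minimum at the reactant end of the path. Between the two ends the calculation finds a reaction energy of 34.4 kcal/mol in electronic energy between the minima at the two ends of the path at ωB97M-V/def2-TZVP//B3LYP-D3(BJ)/def2-SVP in the gas phase. For the climb itself the result is a barrier in electronic energy above the minimum at the reactant end of the path at ωB97M-V/def2-TZVP//B3LYP-D3(BJ)/def2-SVP in the gas phase that comes to 85.5 kcal/mol. Set against that number, the blind forecast of 70.0 kcal/mol for the barrier in electronic energy above the minimum at the reactant end of the path at ωB97M-V/def2-TZVP//B3LYP-D3(BJ)/def2-SVP in the gas phase was 15.5 kcal/mol too low.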